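The forecaster could see the two molecules as drawn, along with the bonds that change, the level and the medium. It could see no number from the calculation. The reaction on the page is `O=C1CC[N+:6](=[CH2:5])[N-:2]1.C/[CH:7]=[CH:1]\CC#N>>C[C@@H:7]1[N:2]2C(=O)CC[N:6]2[CH2:5][C@@H:1]1CC#N`.

The step drawn here, read from left to right, is a 1,3-dipolar cycloaddition of an azomethine imine to an alkene.

Partner A is `[CH2:5]=[N+:6]1CCC(=O)[N-:2]1`, which bears N2, C5 and N6, and partner B is `C/[CH:7]=[CH:1]\CC#N`, which bears C1 and C7. Partner A is a five-membered ring with a carbonyl group in it. N2 stands next to the carbonyl carbon and carries the formal negative charge. N6 carries the formal positive charge and holds the methylene carbon C5 by a double bond. Partner B has a cis double bond between C1 and C7. C7 bears a methyl group and C1 bears a cyanomethyl group. Two bonds form, C5-C1 and N2-C7, and C5-N6 and C1-C7 each drop to a single bond.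

The forecaster reasoned that C5 would be the electrophilic end of partner A and N2 the nucleophilic end. It reasoned that a methylene would insulate the cyano group and leave the alkene only weakly polarized. The forecaster expected the forming C5-C1 distance at the transition state to be clearly shorter than the forming N2-C7 distance. It thought that the two substituents on the reacting carbons would push the barrier up. It also thought that the strong electrophilicity of C5 would pull the barrier down. The forecaster judged that both bonds would be partly formed at the transition state, so the transition state should look central.

Now to the calculation, and to the height of the climb. On the energies, the level is ωB97M-V/def2-TZVP//B3LYP-D3(BJ)/def2-SVP in the gas phase, the energies are given in electronic energy and a barrier is counted from the separated molecules, unless something else is named. The calculation gives a barrier of 7.2 kcal/mol at ωB97M-V/def2-TZVP//B3LYP-D3(BJ)/def2-SVP in the gas phase, in electronic energy, above the separated molecules. The blind forecast of 20.0 kcal/mol for the barrier in electronic energy above the separated molecules at ωB97M-V/def2-TZVP//B3LYP-D3(BJ)/def2-SVP in the gas phase turned out 12.8 kcal/mol too high. For the whole step, the relaxed molecules on the two sides are separated by a -47.3 kcal/mol reaction energy at ωB97M-V/def2-TZVP//B3LYP-D3(BJ)/def2-SVP in the gas phase, in electronic energy, between the separate, relaxed molecules of the two sides.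

Next comes the shape of the path. Along the path the bonds change in one stage, and the saddle point on it has the exo shape. The optimised structure has C5-C1 at 2.18 Å at the transition state, and the forecast of 2.15 Å for C5-C1 turned out 0.03 Å too short, which counts as a hit. On the nitrogen side, the same structure has N2-C7 at 2.24 Å. The forecast of 2.55 Å for N2-C7 turned out 0.31 Å too long. For scale, the path ends with C5-C1 at 1.54 Å at the product end of the path and N2-C7 at 1.45 Å.

Lengths are one way to look at these bonds, and electron counts are another. Here the charges are IAO charges and the bond orders are of Wiberg's kind, in the IAO basis, at B3LYP-D3(BJ)/def2-SVP. The two new bonds carry a bond order of 0.39 for C5-C1 at the transition state and a bond order of 0.29 for N2-C7. The two bonds drawn double in the starting molecules carry a bond order of 1.37 for C5-N6 and a bond order of 1.49 for C1-C7.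

Charges on the reacting atoms come next, each pair read from the starting side to the saddle point. The nitrogen end of the dipole has a charge of -0.36 e on N2 at the reactant end of the path and a charge of -0.30 e on N2 at the transition state. Its carbon end has a charge of -0.22 e on C5 at the reactant end of the path and a charge of -0.17 e on C5 at the transition state. On the alkene, the calculation has a charge of -0.16 e on C1 at the reactant end of the path and a charge of -0.18 e on C1 at the transition state. The methyl-bearing carbon has a charge of -0.10 e on C7 at the reactant end of the path and a charge of -0.07 e on C7 at the transition state. The two molecules as wholes carry a net charge of 0.00 e on partner A at the transition state and a net charge of 0.00 e on partner B at the transition state.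

That leaves the question of how far along the path the saddle point sits. C5-C1 has covered 40% of the way to its product bond order at the transition state, and N2-C7 has covered 30% of the way to its product bond order. The two forming bonds have made 35% of their change in bond order on average. The blind forecast that the transition state would be central does not hold: the transition state is early.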